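Student: When this sulfoxide comes apart, which bonds change, in what order, and how high is the barrier?

Tutor: Let us begin at the reactant end of the path, with the molecule itself, `COC(=O)[CH:6](C(=O)OC)[CH2:5][S@@:8](C)=[O:3]`. Read it from the middle outwards. C6 carries two ester groups and one hydrogen, H6, and it is bonded to the methylene carbon C5. C5 is bonded to the sulfur S8, and S8 carries a methyl group and the oxygen O3, drawn with a double bond. The whole reaction as drawn is `COC(=O)[CH:6](C(=O)OC)[CH2:5][S@@:8](C)=[O:3]>>COC(=O)[C:6](C(=O)OC)=[CH2:5].C[S:8][OH:3]`.

As drawn, from left to right, this step is a sulfoxide syn elimination.

Now compare the two sides atom by atom. On the right stand two molecules. In the one, C6 still carries both ester groups, and C5 is now a methylene end joined to C6 by a double bond. In the other, S8 keeps its methyl group and its oxygen O3, and O3 now carries the former H6. So H6 has to travel from C6 to O3. Two bonds break and one forms: H6-C6 breaks, C5-S8 breaks, and H6-O3 forms. The break at C5-S8 is what separates the two molecules. C6-C5 rises to a double bond, and S8-O3 drops to a single bond.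

The drawing alone leaves open where the transition state lies on the path, and how these bond changes are spaced along it. For that we turn to the calculation, and we need its convention. What follows is electronic energy at B3LYP-D3(BJ)/def2-SVP in the gas phase, with each barrier counted from the minimum at the reactant end of the path, wherever nothing else is named. Bond orders are Wiberg bond orders in the IAO basis and charges are IAO charges.

Keep your eye on H6, with its bonds to C6 and O3, and on C5-S8. The point at 25% of the stretch of the path in which the bonds change has an electronic energy at B3LYP-D3(BJ)/def2-SVP in the gas phase of 7.0 kcal/mol above the minimum at the reactant end of the path, with 1.55 Å for H6-O3 (bond order 0.19), 1.16 Å for H6-C6 (0.67), 1.96 Å for C5-S8 (0.80).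

Where does the transition state lie on this path? 34% of the stretch of the path in which the bonds change lies before the transition state. At the transition state the three forming and breaking bonds stand, on average, at 41% of their change in bond order; under 40% counts as early and over 60% as late, so it is central; the per cent of the stretch measures something else, the place on the way.

How high does it stand? The calculation gives a barrier of 11.2 kcal/mol above the minimum at the reactant end of the path, in electronic energy at B3LYP-D3(BJ)/def2-SVP in the gas phase. Beside it stands a barrier of 17.8 kcal/mol above the minimum at the reactant end of the path, in electronic energy at ωB97M-V/def2-TZVP//B3LYP-D3(BJ)/def2-SVP in the gas phase.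

Do H6-C6 and H6-O3 change together or one after the other? Along the path H6-C6 and H6-O3 change together. H6-O3 is half changed at 33% of the stretch of the path in which the bonds change, and H6-C6 is half changed at 33% of that stretch.

And where does C5-S8 stand beside those two? Along the path C5-S8 lags behind H6-C6, and C5-S8 is half changed at 59% of the stretch of the path in which the bonds change. The path has a single stage.

Now look once more at C5-S8 and H6-O3. The point at 76% of the stretch of the path in which the bonds change has an electronic energy at B3LYP-D3(BJ)/def2-SVP in the gas phase of 5.3 kcal/mol above the minimum at the reactant end of the path, with 0.99 Å for H6-O3 (bond order 0.79), 1.96 Å for H6-C6 (0.07), 2.50 Å for C5-S8 (0.30).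

The path goes on beyond the point at 76% of that stretch: the energy there is still 3.2 kcal/mol above the minimum at the product end of the path. The step has a reaction energy that comes to 2.1 kcal/mol between the minima at the two ends of the path, in electronic energy at B3LYP-D3(BJ)/def2-SVP in the gas phase. A basis as small as def2-SVP describes oxidised sulfur poorly. On the same geometries the more reliable ωB97M-V/def2-TZVP gives this step a reaction energy of +13.2 kcal/mol.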